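Let us start with what the forecaster has on the board and what it lacks. It has the drawn reactant, `C[NH:4][CH2:9][C@H:6](N)[CH:2]=O`, the two products, `N[CH:6]=[CH2:9]` and `C[NH:4][CH:2]=O`, and the roster of bonds that change. It has no geometry, no energy, no bond order. We put ourselves in the same position for a moment and read the drawing.

N4 carries a methyl group and is bonded to the methylene carbon C9. C9 is bonded to C6, which bears the amino group, and C6 is bonded to the aldehyde carbon C2. In the products N4 sits on C2. That means N4-C2 forms, C6-C2 breaks and C9-N4 breaks, while C6-C9 rises to a double bond. No hydrogen moves. The reacting atoms N4, C9, C6 and C2 close a ring of four atoms at the transition state.

Now the reasoning from the drawing alone. The forecaster reasoned that a thermal exchange of bonds around so small a cycle has an unfavourable orbital topology, so the climb should be very costly. It thought that two things would soften this. The amino group on C6 was expected to support the developing double bond and to weaken the link to the aldehyde carbon. The attack of a nucleophilic nitrogen on an electrophilic carbonyl carbon should, in the forecaster's view, make the process less forbidden than a pure hydrocarbon exchange. Even so, the forecaster expected a barrier above what six-centre pericyclic processes ask for. On geometry, the forecaster pictured the new nitrogen-carbonyl bond as only partly made and still long, since it thought the addition to the carbonyl would open the event. It expected the old bond from nitrogen to the methylene carbon to be substantially stretched as well. With forming and breaking bonds both guessed to be partly developed, the forecaster concluded that the transition state should lie midway between reactant and products.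

We turn to the optimised structures, bond by bond around the ring. For the new bond the saddle point has N4-C2 measuring 1.56 Å at the transition state, on its way to N4-C2 measuring 1.35 Å at the product end of the path. The blind forecast of 1.95 Å for N4-C2 at the transition state is 0.39 Å longer than the calculated value. Next we walk to the bond that nitrogen gives up. It starts as C9-N4 measuring 1.45 Å at the reactant end of the path, and at the saddle point we find C9-N4 measuring 1.99 Å at the transition state. On this distance, the forecast of 2.05 Å for C9-N4 is 0.06 Å longer than the calculated value and counts as a hit. The remaining breaking bond goes from C6-C2 measuring 1.52 Å at the reactant end of the path to C6-C2 measuring 1.91 Å at the transition state.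

How far along is each bond in electronic terms? A word on definitions: the bond orders are of Wiberg's kind, in the IAO basis and the charges are IAO charges, at B3LYP-D3(BJ)/def2-SVP. Around the ring we read an N4-C2 bond order of 0.82 at the transition state, a C6-C2 bond order of 0.49 and a C9-N4 bond order of 0.43. The bond between the two carbons that stay joined shows a C6-C9 bond order of 1.28. Set against their end points, N4-C2 has made 63% of its change in bond order, and C6-C2 has made 49% of its change in bond order. For the third, C9-N4 has made 58% of its change in bond order. As a single figure for the ring, on average the three forming and breaking bonds stand at 57% of their change in bond order. As to where the saddle point lies, the blind forecast that the transition state would be central holds: the transition state is central. On the sequence, along the path N4-C2 changes before C6-C2, and along the path the bonds change in one stage.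

That leaves the energies, and we fix the convention before writing any on the board: barriers are counted from the minimum at the reactant end of the path; unless something else is named they are given in electronic energy, in the gas phase, at ωB97M-V/def2-TZVP//B3LYP-D3(BJ)/def2-SVP. Between the two ends the calculation gives a reaction energy of -8.1 kcal/mol in electronic energy between the minima at the two ends of the path at ωB97M-V/def2-TZVP//B3LYP-D3(BJ)/def2-SVP in the gas phase. For the climb we go through the levels one at a time. The geometry level itself yields a barrier of 56.0 kcal/mol in electronic energy above the minimum at the reactant end of the path at B3LYP-D3(BJ)/def2-SVP in the gas phase. A second functional on the same structures returns a barrier of 59.4 kcal/mol in electronic energy above the minimum at the reactant end of the path at M06-2X/def2-TZVP//B3LYP-D3(BJ)/def2-SVP in the gas phase. The reference level has a barrier of 59.7 kcal/mol in electronic energy above the minimum at the reactant end of the path at ωB97M-V/def2-TZVP//B3LYP-D3(BJ)/def2-SVP in the gas phase. The blind forecast of 60.0 kcal/mol for the barrier in electronic energy above the minimum at the reactant end of the path at ωB97M-V/def2-TZVP//B3LYP-D3(BJ)/def2-SVP in the gas phase lies 0.3 kcal/mol over the calculated value and counts as a hit.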